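Notes to self on the fragmentation of `N#[C:8]/[C:5](N)=[C:6](/N)[C:7](=O)O`. The forecaster could see the drawn structures, the labelled atoms, the list of bonds that change, the method and the medium. It could not see any energy, any distance or any bond order from the calculation. That is the whole basis of what comes next.

What the drawing says. The reactant is an alkene, with C5 and C6 as its two carbons. C5 carries an amino group and the cyano carbon C8. C6 carries the other amino group and the carboxyl carbon C7. The products are `N#[C:8][C:7](=O)O` and `N[C:5]#[C:6]N`. To get there, C7-C8 forms, C7-C6 breaks and C5-C8 breaks. What stays of the alkene, with both amino groups still attached, is drawn as an alkyne. The reacting atoms C8, C5, C6 and C7 make a ring of four atoms at the transition state.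

Now the forecast. The forecaster pictured a thermal four-center rearrangement and reasoned that orbital symmetry should disfavor it. It expected a high barrier on that ground. The forecaster argued that the two amino groups would stabilize the reactant alkene and would do nothing special for the alkyne. The forecaster thought the new bond would join two electron-poor carbons, so it expected no push-pull help at the transition state. The forecaster judged the overall reaction to be strongly uphill. From that the forecaster inferred that the transition state should look like the products and lie late. It expected C7-C6 to be well extended there and C7-C8 to be fairly short.

On to the calculation, geometry first. In the optimised saddle point I find C7-C8 measuring 1.84 Å at the transition state, on the way to C7-C8 measuring 1.48 Å at the product end of the path. For this distance, the blind forecast of 1.95 Å for C7-C8 at the transition state came out 0.11 Å too long, which counts as a hit. The next bond to check is the one that ties the carboxyl carbon to the alkene. It starts with C7-C6 measuring 1.48 Å at the reactant end of the path, and the saddle point has C7-C6 measuring 1.54 Å at the transition state. The forecast of 2.15 Å for C7-C6 came out 0.61 Å too long. The third bond of the ring belongs in these notes too. The computed structure goes from C5-C8 measuring 1.43 Å at the reactant end of the path to C5-C8 measuring 2.26 Å at the transition state. The vibration that carries the system over the top is a single imaginary frequency of 563i cm-1. Within that mode, C5-C8 makes up 50% of the stretching of the three forming and breaking bonds in the imaginary mode, C7-C8 makes up 47% of the stretching of the three forming and breaking bonds in the imaginary mode and C7-C6 makes up 3% of the stretching of the three forming and breaking bonds in the imaginary mode.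

How far has each bond come? A definition before anything else: by bond order is meant the Wiberg bond order in the IAO basis, by charge the IAO charge, at B3LYP-D3(BJ)/def2-SVP. Bond by bond, C5-C8 has made 84% of its change in bond order at the transition state, C7-C8 has made 55% of its change in bond order and C7-C6 has made 17% of its change in bond order. The alkene bond itself shows a C6-C5 bond order of 1.58. As for the sequence at the carboxyl carbon, along the path C7-C6 lags behind C7-C8. The analysis of the bond changes assigns a synchronicity of 0.66 at the transition state, and the path runs in one stage. For the overall measure, on average the three forming and breaking bonds stand at 52% of their change in bond order at the transition state. On where the saddle point sits, the blind forecast that the transition state would be late does not hold: this is a central transition state.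

One look at the charges, reactant beside saddle point. The cyano carbon goes from a charge of 0.12 e on C8 at the reactant end of the path to a charge of -0.11 e on C8 at the transition state. For the carboxyl carbon the calculation has a charge of 0.50 e on C7 at the reactant end of the path and a charge of 0.49 e on C7 at the transition state.

Energies to finish, with the convention stated once: barriers are counted from the minimum at the reactant end of the path; unless something else is named they are given in electronic energy, in the gas phase, at M06-2X/def2-TZVP//B3LYP-D3(BJ)/def2-SVP. Between the two ends the calculation gives a 52.4 kcal/mol reaction energy in electronic energy between the minima at the two ends of the path at M06-2X/def2-TZVP//B3LYP-D3(BJ)/def2-SVP in the gas phase. The climb to the four-atom ring comes out as a 95.4 kcal/mol barrier in electronic energy above the minimum at the reactant end of the path at M06-2X/def2-TZVP//B3LYP-D3(BJ)/def2-SVP in the gas phase. Regarding that height, the blind forecast of 72.0 kcal/mol for the barrier in electronic energy above the minimum at the reactant end of the path at M06-2X/def2-TZVP//B3LYP-D3(BJ)/def2-SVP in the gas phase came out 23.4 kcal/mol too low.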